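What does the step `CC(=O)[N-:1][N+:6](C)=[CH2:3].COC(=O)[CH:4]=[CH2:8]>>COC(=O)[C@@H:4]1[CH2:3][N:6](C)[N:1](C(C)=O)[CH2:8]1` do to its bonds, and what barrier does the calculation give for it? On the left stands `CC(=O)[N-:1][N+:6](C)=[CH2:3]`. N1 carries an acetyl group and a negative formal charge. Its neighbour N6 carries a methyl group, a positive formal charge and a double bond to C3, a methylene carbon with nothing else on it. The other partner is methyl acrylate, `COC(=O)[CH:4]=[CH2:8]`. Here C4 carries the methyl ester group and one hydrogen, and C8 is the methylene end of the carbon-carbon double bond. As drawn, from left to right, this step is a 1,3-dipolar cycloaddition of an azomethine imine to an alkene.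

The three atoms N1, N6 and C3 make up the azomethine imine unit, and C4 and C8 make up the alkene unit. Two bonds form: C3-C4 joins the methylene carbon of the first partner to the ester-bearing carbon of the second, and N1-C8 joins the acetyl-bearing nitrogen to the methylene end of the alkene. C3-N6 drops to a single bond. C4-C8 drops to a single bond. The bond between the two nitrogen atoms stays in place, and no bond to hydrogen changes. The acetyl group, the ester group and the methyl group on N6 stay unchanged as drawn. The transition state of this step has the exo shape, with the ester carbonyl group s-cis to the C4-C8 double bond.

The product `COC(=O)[C@@H:4]1[CH2:3][N:6](C)[N:1](C(C)=O)[CH2:8]1` holds a new five-membered ring with two neighbouring nitrogen atoms and no formal charges. C4 now bears the ester group and one hydrogen and is a stereocentre as drawn, C3 and C8 are ring methylene groups, N1 bears the acetyl group and N6 bears the methyl group.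

Both barriers are electronic energies in the gas phase, counted from the complex of the two partners, on geometries from B3LYP-D3(BJ)/def2-SVP. From the separated molecules this step's barrier at B3LYP-D3(BJ)/def2-SVP reads 0.9 kcal/mol; they first bind to a complex 2.9 kcal/mol below them, and from that complex the barriers here are counted. One caution: in a basis of this size each partner borrows the other's basis functions once the two are close, which lowers the complex and the transition state by a few kcal/mol against the separated molecules (basis-set superposition). 3.8 kcal/mol at B3LYP-D3(BJ)/def2-SVP, 6.2 kcal/mol at B3LYP-D3(BJ)/def2-TZVP: this step's barrier moves by +2.4 kcal/mol between the two. The class's own record, 133 steps computed alike: a median move of +2.3 kcal/mol, eight of ten from +1.6 kcal/mol to +2.9 kcal/mol: this step lies inside that span. The barrier at B3LYP-D3(BJ)/def2-SVP with the class's median added came within 0.7 kcal/mol of the barrier at B3LYP-D3(BJ)/def2-TZVP in eight of ten or more of these steps: allow for as much on a next step of the class. On this step itself 3.8 kcal/mol with the median added gives 6.1 kcal/mol, 0.1 kcal/mol from the 6.2 kcal/mol at B3LYP-D3(BJ)/def2-TZVP: within that allowance; taken as it is, the barrier at B3LYP-D3(BJ)/def2-SVP misses that at B3LYP-D3(BJ)/def2-TZVP by 2.4 kcal/mol; this step is one of the 133 steps counted.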